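How do I read this step from its structures, and how far does its barrier depend on the way it is calculated?

Begin with what sits on the reacting atoms in `N[C:1]1=[N:2]C[C:3](N)=[C:6]1N>>N[C:1]1=[C:6](N)[C:3]2(N)C[N:2]12`: C1, C3 and C6 each carry an amino group, and N2 is bonded to ring atoms alone. What is called its class here: steps of two public data sets, computed anew, whose bonds form, break and change in order between the same elements and in the same pattern as this one's.

The reactant is one five-membered ring, built from C1, N2, a methylene carbon, C3 and C6. C1 is double-bonded to N2 and C3 is double-bonded to C6, while a single bond joins C1 to C6. The methylene carbon carries two hydrogens and stands between N2 and C3, which places those two atoms one ring atom apart. The methylene carbon takes part in none of the bond changes.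

One molecule reacts here by itself: nothing joins it and nothing leaves, and the product is an isomer of the reactant. Across the ring, C3-N2 forms, linking the two atoms on either side of the methylene carbon. C6-C3 drops to a single bond. C1-N2 drops to a single bond as well. C1-C6 rises to a double bond.

What is new in the product is a pair of rings sharing the C3-N2 bond: a three-membered ring of N2, C3 and the methylene carbon, and a four-membered ring of C1, C6, C3 and N2. C3 now bears four single bonds, to its amino group, the methylene carbon, C6 and N2. N2 now bears three single bonds, to C1, C3 and the methylene carbon. The amino groups on C1 and C6 stand at the two ends of the double bond in the four-membered ring.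

On geometries from B3LYP-D3(BJ)/def2-SVP throughout: electronic energies in the gas phase, with barriers from the minimum at the reactant end of the path. The barrier of this step: 65.5 kcal/mol at B3LYP/def2-SVP; 66.4 kcal/mol at B3LYP-D3(BJ)/def2-SVP; the move, +0.9 kcal/mol. The 261 steps of its class computed alike show -0.1 kcal/mol in the median for that change, eight of ten between -0.7 kcal/mol and +0.4 kcal/mol: this step lies over the upper end of that span. A small median move, -0.1 kcal/mol: what counts on a next step of this class computed alike is the allowance, 0.6 kcal/mol around the barrier at B3LYP/def2-SVP with the median added: it held in eight of ten or more of these steps. For this step the sum did not come within the allowance: 65.4 kcal/mol, 1.0 kcal/mol from its barrier at B3LYP-D3(BJ)/def2-SVP; taken as it is, the barrier at B3LYP/def2-SVP misses that at B3LYP-D3(BJ)/def2-SVP by 0.9 kcal/mol; this step is one of the 261 steps counted.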